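Look at `C/[CH:8]=[C:5](C)\[CH:3]=[CH:7]/N>>C[CH:8]1[CH:7](N)[CH:3]=[C:5]1C` and start with the bonds. C7-C8 is the new bond, and it closes a ring of four carbons: C3, C5, C7 and C8. C5-C8 drops to a single bond, C3-C7 drops to a single bond, and C5-C3 rises to a double bond. What happens to the groups? The methyl groups stay on C5 and C8, and the amino group stays on C7. Both sides of the arrow hold the same atoms.

Now to the path between those two structures. At the saddle point the reacting atoms form a ring of four atoms. That saddle point and the minima on both sides were optimised at B3LYP-D3(BJ)/def2-SVP, and every other level here is a single point on those geometries. So you have two questions. How high is the barrier at the level of the geometries? And how far does the number differ from level to level? What follows is electronic energy at B3LYP-D3(BJ)/def2-SVP in the gas phase wherever nothing else is named, with each barrier counted from the minimum at the reactant end of the path.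

The ring closure has to pass a barrier in electronic energy above the minimum at the reactant end of the path at B3LYP-D3(BJ)/def2-SVP in the gas phase that comes to 55.2 kcal/mol. What do the single points give? The first of them puts before you a barrier in electronic energy above the minimum at the reactant end of the path at M06-2X/def2-TZVP//B3LYP-D3(BJ)/def2-SVP in the gas phase that comes to 59.9 kcal/mol. The second one gives you a barrier in electronic energy above the minimum at the reactant end of the path at ωB97M-V/def2-TZVP//B3LYP-D3(BJ)/def2-SVP in the gas phase that comes to 58.2 kcal/mol.

Now the two ends of the path. What separates the minima? Going from the open chain to the ring, the calculation finds a reaction energy of 13.9 kcal/mol in electronic energy between the minima at the two ends of the path at B3LYP-D3(BJ)/def2-SVP in the gas phase. The first single point brings a reaction energy of 12.7 kcal/mol in electronic energy between the minima at the two ends of the path at M06-2X/def2-TZVP//B3LYP-D3(BJ)/def2-SVP in the gas phase. The second brings a reaction energy of 10.4 kcal/mol in electronic energy between the minima at the two ends of the path at ωB97M-V/def2-TZVP//B3LYP-D3(BJ)/def2-SVP in the gas phase.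

Back to the saddle point, and to the barrier at each single point set against the level of the geometries. Take the levels in the order you have just met them. For the first, in electronic energy in the gas phase, the change from B3LYP-D3(BJ)/def2-SVP to M06-2X/def2-TZVP//B3LYP-D3(BJ)/def2-SVP raises the barrier, counted from the minimum at the reactant end of the path, by 4.7 kcal/mol. For the second, in electronic energy in the gas phase, the change from B3LYP-D3(BJ)/def2-SVP to ωB97M-V/def2-TZVP//B3LYP-D3(BJ)/def2-SVP raises the barrier, counted from the minimum at the reactant end of the path, by 3.0 kcal/mol.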